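Notes to self, starting at the reactant end with every bond still as drawn. One partner is `C=CC[N+:7](=[CH2:2])[O-:9]`: N7 carries the positive formal charge and the allyl group, it is double-bonded to the methylene carbon C2, and it is single-bonded to O9, which carries the negative formal charge. The other partner is `CC(C)[C:3]#[CH:1]`, a terminal alkyne in which C3 bears the isopropyl group and C1 bears the hydrogen. The product is `C=CC[N:7]1[CH2:2][C:3](C(C)C)=[CH:1][O:9]1`, a ring of five atoms: O9, N7, C2, C3, C1.

Reading the bonds off the drawings. C2-C3 forms and O9-C1 forms, so the methylene carbon goes to the substituted alkyne carbon and the oxygen goes to the terminal one. C2-N7 drops to a single bond. C3-C1 goes from triple to double. In the product both charges are gone from N7 and O9. At the transition state the reacting atoms form a ring of five atoms.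

Open questions for the walk along the path. How many stages does it have? Where on it does the transition state lie? How long are C2-C3 and O9-C1 at the top, and what are their bond orders there? How high is the climb? Where does each new bond reach the midpoint of its change?

Conventions, so I do not mix things up when I reread this: by bond order is meant the Wiberg bond order in the IAO basis, by charge the IAO charge. For the energies, the level is B3LYP-D3(BJ)/def2-SVP in the gas phase and the energies are given in electronic energy, unless something else is named; a barrier is counted from the complex of the two partners.

On the number of stages, the path has a single stage. That leaves one saddle point to find, and the things to watch there are the two gaps that have to close across the ring. In the calculation, at 41% of the stretch of the path in which the bonds change the electronic energy at B3LYP-D3(BJ)/def2-SVP in the gas phase is 16.1 kcal/mol above the complex of the two partners, with C2-C3 at 2.17 Å (bond order 0.35), O9-C1 at 2.13 Å (0.32). As for its place, judged by how far the bond changes have come, the transition state is early.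

The height of the climb comes out as a barrier of 16.1 kcal/mol in electronic energy above the complex of the two partners at B3LYP-D3(BJ)/def2-SVP in the gas phase. A single-point energy on the same geometry puts it at a barrier of 19.6 kcal/mol in electronic energy above the complex of the two partners at ωB97M-V/def2-TZVP//B3LYP-D3(BJ)/def2-SVP in the gas phase.

Next thing to look for past the top is the midpoint of each new bond. For the carbon-carbon one, C2-C3 reaches half of its change at 51% of the stretch of the path in which the bonds change. For the oxygen-carbon one, O9-C1 reaches half of its change at 57% of that stretch.

Then on toward the product end, again with an eye on the same two distances and on where the energy stands relative to the complex: at 74% of the stretch of the path in which the bonds change the electronic energy at B3LYP-D3(BJ)/def2-SVP in the gas phase is 3.6 kcal/mol below the complex of the two partners, with C2-C3 at 1.75 Å (bond order 0.82), O9-C1 at 1.79 Å (0.74).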